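The bond to be made in `C/[CH:5]=[CH:9]/[CH-:2][N+:3](C1CCC1)=[CH2:7]>>C[C@H:5]1[CH2:7][N:3](C2CCC2)[CH:2]=[CH:9]1` is C7-C5. Look at what else must change in the drawing: N3-C7 drops to a single bond, C9-C5 drops to a single bond, and C2-C9 rises to a double bond. The product carries a five-membered ring with the nitrogen in it, with the methyl group on C5 and the cyclobutyl group on N3. The step drawn here, read from left to right, is a 1,5-electrocyclisation of a C-vinyl azomethine ylide.

So what are you asking when you ask for the barrier of this step? How high is the climb to the saddle point, and in which kind of energy? Which method do you trust for that number? Which medium surrounds the molecule? Every value from here on belongs to one and the same saddle point, so you need a starting convention. Unless something else is named, barriers are counted from the reactant at its lowest located minimum and given in electronic energy, in the gas phase, at ωB97M-V/def2-TZVP//B3LYP-D3(BJ)/def2-SVP. On that footing, the calculation finds a barrier that comes to 9.0 kcal/mol in electronic energy above the reactant at its lowest located minimum at ωB97M-V/def2-TZVP//B3LYP-D3(BJ)/def2-SVP in the gas phase.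

Now hold the structures still and change the kind of energy, one term at a time. Zero-point energy is the vibrational energy that a molecule retains even at absolute zero. Include it and you have a barrier that comes to 9.2 kcal/mol in electronic energy with zero-point energy above the reactant at its lowest located minimum at ωB97M-V/def2-TZVP//B3LYP-D3(BJ)/def2-SVP in the gas phase. What about enthalpy? Here you meet a barrier that comes to 8.5 kcal/mol in enthalpy above the reactant at its lowest located minimum at ωB97M-V/def2-TZVP//B3LYP-D3(BJ)/def2-SVP in the gas phase. Free energy comes next, and the calculation places it at a barrier that comes to 10.2 kcal/mol in free energy (harmonic, 1 atm) above the reactant at its lowest located minimum at ωB97M-V/def2-TZVP//B3LYP-D3(BJ)/def2-SVP in the gas phase. Change the standard state and you read a barrier that comes to 10.2 kcal/mol in free energy (harmonic, 1 M) above the reactant at its lowest located minimum at ωB97M-V/def2-TZVP//B3LYP-D3(BJ)/def2-SVP in the gas phase. Swap the treatment of the low modes and you have a barrier that comes to 9.9 kcal/mol in free energy (low modes after Grimme, 1 atm) above the reactant at its lowest located minimum at ωB97M-V/def2-TZVP//B3LYP-D3(BJ)/def2-SVP in the gas phase. Change the standard state once more and you arrive at a barrier that comes to 9.9 kcal/mol in free energy (low modes after Grimme, 1 M) above the reactant at its lowest located minimum at ωB97M-V/def2-TZVP//B3LYP-D3(BJ)/def2-SVP in the gas phase.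

Back to electronic energy, then, and on to the method. Keep the geometries and vary the level: one set of structures, the saddle point and the minima on both sides as optimised at B3LYP-D3(BJ)/def2-SVP, gives a barrier in electronic energy above the reactant at its lowest located minimum in the gas phase of 10.5 kcal/mol at B3LYP-D3(BJ)/def2-SVP, 11.1 kcal/mol at B3LYP-D3(BJ)/def2-TZVP, 9.6 kcal/mol at PBE0-D3(BJ)/def2-SVP, 10.3 kcal/mol at ωB97X-D/def2-TZVP and 9.0 kcal/mol at ωB97M-V/def2-TZVP. How does each compare with the level of the geometries themselves? Take the basis set first: in electronic energy in the gas phase, the change from B3LYP-D3(BJ)/def2-SVP to B3LYP-D3(BJ)/def2-TZVP//B3LYP-D3(BJ)/def2-SVP moves the barrier, counted from the reactant at its lowest located minimum, by 0.6 kcal/mol: the two values count as about the same. Then take another functional: in electronic energy in the gas phase, the change from B3LYP-D3(BJ)/def2-SVP to PBE0-D3(BJ)/def2-SVP//B3LYP-D3(BJ)/def2-SVP moves the barrier, counted from the reactant at its lowest located minimum, by 0.9 kcal/mol: the two values count as about the same. The third comparison runs like this: in electronic energy in the gas phase, the change from B3LYP-D3(BJ)/def2-SVP to ωB97X-D/def2-TZVP//B3LYP-D3(BJ)/def2-SVP moves the barrier, counted from the reactant at its lowest located minimum, by 0.2 kcal/mol: the two values count as about the same.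

Last comes the medium, with two solvents and two continuum models. Start with the polar solvent: at B3LYP-D3(BJ)/def2-SVP, in electronic energy, a conductor-like polarizable continuum model of acetonitrile in place of the gas phase moves the barrier, counted from the reactant at its lowest located minimum, by 0.3 kcal/mol: the two values count as about the same. Its second model goes the same way in form: at B3LYP-D3(BJ)/def2-SVP, in electronic energy, the SMD (solvation model based on density) continuum model of acetonitrile in place of the gas phase moves the barrier, counted from the reactant at its lowest located minimum, by 0.0 kcal/mol: the two values count as about the same. Now take the other solvent: at B3LYP-D3(BJ)/def2-SVP, in electronic energy, a conductor-like polarizable continuum model of toluene in place of the gas phase moves the barrier, counted from the reactant at its lowest located minimum, by 0.2 kcal/mol: the two values count as about the same. Its second model completes the set: at B3LYP-D3(BJ)/def2-SVP, in electronic energy, the SMD (solvation model based on density) continuum model of toluene in place of the gas phase moves the barrier, counted from the reactant at its lowest located minimum, by 0.1 kcal/mol: the two values count as about the same.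

And where does the step lead, once the ring has closed? The step shows a reaction energy of -44.1 kcal/mol in electronic energy between the minima at the two ends of the path at ωB97M-V/def2-TZVP//B3LYP-D3(BJ)/def2-SVP in the gas phase. It also shows a reaction energy of -36.4 kcal/mol in electronic energy between the minima at the two ends of the path at B3LYP-D3(BJ)/def2-SVP in the gas phase.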